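The reaction as drawn, `C[C:9]#[N+:3][N-:8][C:1](c1ccc(C(F)(F)F)cc1)=[CH2:2]>>C[C:9]1=[N:3][N:8]=[C:1](c2ccc(C(F)(F)F)cc2)[CH2:2]1`, carries a methyl group on C9 and, on C1, a phenyl ring with a trifluoromethyl group in the para position. The step drawn here, read from left to right, is a 1,5-electrocyclisation of an N-vinyl nitrile imine. The reactant is an open chain of five reacting atoms in a row: C9, N3, N8, C1 and C2. C9 is the nitrile carbon, triply bonded to N3, and its one other substituent is the methyl group. N3 carries the formal positive charge and has no substituent beyond its two neighbours in the chain. N8, with the formal negative charge, is singly bonded to N3 and to C1 and likewise bears no hydrogen or other group. C1 is the internal carbon of the vinyl unit and holds the aryl ring, and C2 is its terminal methylene, with two hydrogens. The chain ends, C9 and C2, are unbonded in the reactant. One bond forms in this step: C9-C2, between those two ends. No bond breaks. The other changes are changes of order: C9-N3 drops to a double bond, C1-C2 drops to a single bond, and N8-C1 rises to a double bond. N8-N3 is drawn as a single bond on both sides of the arrow. No hydrogen moves. What is new in the product, `C[C:9]1=[N:3][N:8]=[C:1](c2ccc(C(F)(F)F)cc2)[CH2:2]1`, is a neutral five-membered ring of three carbons and two nitrogens, in which C2 is a ring methylene between C9 and C1, while C9 bears the methyl group and C1 the aryl ring, each at one end of a carbon-nitrogen double bond.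

On geometries from B3LYP-D3(BJ)/def2-SVP throughout: electronic energies in the gas phase, with barriers from the reactant at its lowest located minimum. At M06-2X/def2-TZVP this step's barrier is 18.5 kcal/mol, at ωB97M-V/def2-TZVP 14.5 kcal/mol: a move by -4.0 kcal/mol. Eight of ten of the 52 steps of its class computed alike show a move between -5.1 kcal/mol and -3.7 kcal/mol, with a median of -4.8 kcal/mol: this step lies inside that span. The barrier at M06-2X/def2-TZVP with the class's median added came within 1.1 kcal/mol of the barrier at ωB97M-V/def2-TZVP in eight of ten or more of these steps: allow for as much on a next step of the class. For this step too the sum came within the allowance: 13.7 kcal/mol, 0.8 kcal/mol from its barrier at ωB97M-V/def2-TZVP; with nothing added the two barriers lie 4.0 kcal/mol apart; this step is one of the 52 steps counted.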